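I start with the drawing: `C[C@@H:5]1[N:1]=[N:3][CH2:2][CH:7]=[C:8]1C1CC1>>C/[CH:5]=[C:8](/C1CC1)[CH:7]=[CH2:2].[N:1]#[N:3]`. C5 carries a methyl group and sits in the ring between N1 and C8. C8 carries a cyclopropyl group. C2 is a methylene end, bonded to N3 and C7. The ring has six atoms.

Now the changes. C5-N1 breaks. C2-N3 breaks. C5-C8 rises to a double bond. C7-C2 rises to a double bond. C8-C7 drops to a single bond. N3-N1 rises to a triple bond.

The step drawn here, read from left to right, is a retro-Diels-Alder loss of dinitrogen from a 3,6-dihydropyridazine to a diene.

Before any number, I turn to a forecaster who saw only the structures. The forecaster reasoned that the methyl group and the cyclopropyl group would stabilise the step. It reasoned that a concerted loss of dinitrogen should hold the barrier down. The forecaster expected a strongly negative reaction energy from dinitrogen formation and diene conjugation.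

Now I fix the convention. Unless something else is named, an energy here is an electronic energy at ωB97M-V/def2-TZVP on geometries from B3LYP-D3(BJ)/def2-SVP in the gas phase, and a barrier is counted from the reactant at its lowest located minimum.

What does the saddle point cost? For this saddle point the calculation gives an 18.3 kcal/mol barrier in electronic energy above the reactant at its lowest located minimum at ωB97M-V/def2-TZVP//B3LYP-D3(BJ)/def2-SVP in the gas phase. The blind forecast of 24.0 kcal/mol for the barrier in electronic energy above the reactant at its lowest located minimum at ωB97M-V/def2-TZVP//B3LYP-D3(BJ)/def2-SVP in the gas phase was 5.7 kcal/mol too high.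

I keep the saddle point and change the kind of energy. Zero-point energy is the vibrational energy that a molecule keeps even in its lowest state. With that term included, I write down a 16.3 kcal/mol barrier in electronic energy with zero-point energy above the reactant at its lowest located minimum at ωB97M-V/def2-TZVP//B3LYP-D3(BJ)/def2-SVP in the gas phase. One rung along the ladder I note a 16.6 kcal/mol barrier in enthalpy above the reactant at its lowest located minimum at ωB97M-V/def2-TZVP//B3LYP-D3(BJ)/def2-SVP in the gas phase. The ladder goes on with a 16.0 kcal/mol barrier in free energy (harmonic, 1 atm) above the reactant at its lowest located minimum at ωB97M-V/def2-TZVP//B3LYP-D3(BJ)/def2-SVP in the gas phase.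

Next I change the treatment of the low modes. That leaves a 16.0 kcal/mol barrier in free energy (low modes after Grimme, 1 atm) above the reactant at its lowest located minimum at ωB97M-V/def2-TZVP//B3LYP-D3(BJ)/def2-SVP in the gas phase. Now the standard state. I get a 16.0 kcal/mol barrier in free energy (harmonic, 1 M) above the reactant at its lowest located minimum at ωB97M-V/def2-TZVP//B3LYP-D3(BJ)/def2-SVP in the gas phase on one treatment and a 16.0 kcal/mol barrier in free energy (low modes after Grimme, 1 M) above the reactant at its lowest located minimum at ωB97M-V/def2-TZVP//B3LYP-D3(BJ)/def2-SVP in the gas phase on the other.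

Now I hold the geometries fixed and change the method. With the saddle point and the minima on both sides kept as optimised at B3LYP-D3(BJ)/def2-SVP, the barrier in electronic energy above the reactant at its lowest located minimum in the gas phase comes to 14.1 kcal/mol at B3LYP-D3(BJ)/def2-SVP, 18.5 kcal/mol at PBE0-D3(BJ)/def2-SVP, 20.6 kcal/mol at ωB97X-D/def2-SVP, 18.6 kcal/mol at ωB97X-D/def2-TZVP and 18.3 kcal/mol at ωB97M-V/def2-TZVP. Each shift I take against the geometry's own method. Taking them in turn, in electronic energy in the gas phase, the change from B3LYP-D3(BJ)/def2-SVP to PBE0-D3(BJ)/def2-SVP//B3LYP-D3(BJ)/def2-SVP raises the barrier, counted from the reactant at its lowest located minimum, by 4.5 kcal/mol. Next, in electronic energy in the gas phase, the change from B3LYP-D3(BJ)/def2-SVP to ωB97X-D/def2-SVP//B3LYP-D3(BJ)/def2-SVP raises the barrier, counted from the reactant at its lowest located minimum, by 6.5 kcal/mol. Finally, in electronic energy in the gas phase, the change from B3LYP-D3(BJ)/def2-SVP to ωB97X-D/def2-TZVP//B3LYP-D3(BJ)/def2-SVP raises the barrier, counted from the reactant at its lowest located minimum, by 4.6 kcal/mol.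

Where does the step lead? Dinitrogen and the diene stand at the end of the path. From end to end I write a reaction energy of -33.4 kcal/mol in electronic energy between the minima at the two ends of the path at ωB97M-V/def2-TZVP//B3LYP-D3(BJ)/def2-SVP in the gas phase. The same two ends also carry a reaction energy of -29.0 kcal/mol in electronic energy between the minima at the two ends of the path at B3LYP-D3(BJ)/def2-SVP in the gas phase. I close the ledger with a reaction energy of -34.4 kcal/mol in electronic energy between the separate, relaxed molecules of the two sides at ωB97M-V/def2-TZVP//B3LYP-D3(BJ)/def2-SVP in the gas phase. The blind forecast of -42.0 kcal/mol for the reaction energy in electronic energy between the separate, relaxed molecules of the two sides at ωB97M-V/def2-TZVP//B3LYP-D3(BJ)/def2-SVP in the gas phase was 7.6 kcal/mol too low.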